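How high is the barrier when the trifluoromethyl radical adds to this ring, and how long is the new bond at the saddle point: `O=C(/C=C/c1c(OC)cccc1)/C=C/c1[cH:1][cH:6][cH:3]n1C.F[C:8](F)F>>[C:8](F)(F)([C@@H:6]1[CH:1]=C(/C=C/C(/C=C/c2ccccc2OC)=O)N([CH:3]1)C)F`?

The forecaster thought of a strongly electrophilic radical meeting an electron-rich ring. It expected the acceptor chain to drain that ring somewhat. The forecaster reasoned that polar matching between the radical's low singly occupied orbital and the ring's high occupied orbital should make the electronic barrier very small. It reasoned that attack here should be less favourable than at an alpha carbon, because the resulting radical would gain stabilisation only from the nitrogen lone pair. It argued that the vinylogous amide push toward the carbonyl would tie up that lone pair in part. Even so, the forecaster judged that the step should be clearly exothermic, because a strong carbon-carbon bond to the trifluoromethyl group would form. The forecaster concluded that the transition state should be early. It reasoned that the free energy barrier would be dominated by the entropy cost of merging two species into one. The forecaster pictured the forming C6-C8 bond as long at an early transition state, with the ring carbon only beginning to pyramidalise.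

Now let us go back to what the drawing shows for certain. The substrate has a five-membered ring with a methyl group on its nitrogen. The ring carbon next to that nitrogen bears the chain that holds the ketone and the methoxyphenyl group. The C6-C8 bond forms, joining the radical carbon to the ring carbon between C3 and C1. In the product C6 carries the trifluoromethyl group, and C3, next to the nitrogen, is drawn as the radical centre.

As drawn, the step is an addition of a small carbon radical to a ring carbon of a five-membered aromatic ring.

Numbers mean gas-phase free energy (298 K, 1 atm, low modes treated after Grimme), counted from the separated molecules.

A neural network potential named OrbMol v2 produced energies and coordinates.

You asked about the height, so let us take that next. The calculation arrives at a barrier of 15.8 kcal/mol. The blind forecast of 11.0 kcal/mol for the barrier lies 4.8 kcal/mol under the calculated value. The whole step comes with a -4.6 kcal/mol reaction energy, between the separated, relaxed molecules of the two sides. The path was traced from one initial conformer.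

Now the lengths, beginning with the ring bonds at C6. One side of that carbon shows C6-C3 at 1.38 Å at the reactant end, C6-C3 at 1.41 Å at the transition state and C6-C3 at 1.50 Å at the end of the path. The other side shows C1-C6 measuring 1.41 Å at the path's start, C1-C6 at 1.44 Å at the saddle and C1-C6 at 1.51 Å at the path's end.

That leaves the bond between the radical and the ring, the one in your question. The calculation gives C6-C8 at 1.53 Å in the path's last minimum and C6-C8 at 2.12 Å in the transition structure. The forecast of 2.35 Å for C6-C8 is 0.23 Å longer than the calculated value. The potential imitates ωB97M-V/def2-TZVPD. To agree with DFT on steps of this kind, the energy of the separated reactants was raised by four tenths of a kcal/mol.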